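In `[CH:6]#[N+:4][NH-:5].C/[CH:1]=[CH:2]/CO>>C[C@H:1]1[CH:6]=[N:4][NH:5][C@@H:2]1CO`, the bonds that have to be made are C6-C1 and N5-C2, and no bond has to be broken outright. The step drawn here, read from left to right, is a 1,3-dipolar cycloaddition of a nitrile imine to an alkene. The nitrile imine `[CH:6]#[N+:4][NH-:5]` is a chain of three heavy atoms: C6, N4 and N5. C6 carries one hydrogen and is joined to N4 by a triple bond. N4 carries the formal positive charge and has no hydrogen. N5 is joined to N4 by a single bond, carries one hydrogen and bears the formal negative charge. The two ends of this chain, C6 and N5, are the atoms that take up new partners. The alkene `C/[CH:1]=[CH:2]/CO` has its double bond between C1 and C2, drawn trans. C1 bears a methyl group and one hydrogen. C2 bears a hydroxymethyl group and one hydrogen. C6 joins C1, the carbon with the methyl group, and N5 joins C2, the carbon with the hydroxymethyl group. In the same step, C6-N4 drops to a double bond and C1-C2 drops to a single bond. The product `C[C@H:1]1[CH:6]=[N:4][NH:5][C@@H:2]1CO` has a new five-membered ring of C1, C6, N4, N5 and C2, with no formal charge on N4 or N5. C6 and N5 each keep their hydrogen, and C1 and C2 are drawn as stereocentres bearing the methyl and hydroxymethyl groups. Electronic energies in the gas phase, barriers from the separated molecules; both levels on geometries from B3LYP-D3(BJ)/def2-SVP. -6.4 kcal/mol: by so much this step's barrier moves from B3LYP/def2-SVP, 11.3 kcal/mol, to B3LYP-D3(BJ)/def2-SVP, 4.9 kcal/mol. Eight of ten of the 173 steps of its class computed alike show a move between -7.9 kcal/mol and -5.7 kcal/mol, with a median of -6.6 kcal/mol: this step lies inside that span. For a next step of this class computed alike: add the class's median to the barrier at B3LYP/def2-SVP and allow for 1.3 kcal/mol: so near the sum came to the barrier at B3LYP-D3(BJ)/def2-SVP in eight of ten or more of these steps. This step's own sum, 4.7 kcal/mol, misses its barrier at B3LYP-D3(BJ)/def2-SVP by 0.2 kcal/mol: within the allowance.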